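In `C[C:8]#[N+:2][C-:4](Cl)[C:5](C)=[O:3]>>C[c:8]1[n:2][c:4](Cl)[c:5](C)[o:3]1` the one bond to be made is C8-O3, and none has to be broken. As drawn, from left to right, this step is a ring closure of a C-acyl nitrile ylide to an oxazole. The reactant `C[C:8]#[N+:2][C-:4](Cl)[C:5](C)=[O:3]` is an open chain whose backbone runs C8, N2, C4, C5, O3. C8 carries a methyl group and is triple-bonded to N2, which bears the formal positive charge. C4, single-bonded to N2, bears the formal negative charge and a chlorine atom. C5 carries the second methyl group and is double-bonded to O3, the carbonyl oxygen. C8 and O3 are the two ends of this chain. In the same step as the closure, C5-O3 drops to a single bond, C4-C5 rises to a double bond, and the triple bond C8-N2 becomes a double bond. The product `C[c:8]1[n:2][c:4](Cl)[c:5](C)[o:3]1` has a new five-membered ring and carries no formal charge. C8 now bears O3, N2 and its methyl group, and O3 links C8 to C5. The two barriers told here count from the reactant at its lowest located minimum; in this class one molecule passes through the saddle point; all at B3LYP-D3(BJ)/def2-SVP, geometries and harmonic frequencies too, as an ideal gas at 298.15 K and 1 atm. A free energy of activation holds more than the electronic barrier: the changes in zero-point energy and thermal enthalpy, and the entropy change times minus the temperature. This step shows 2.5 kcal/mol as electronic barrier and 2.3 kcal/mol in free energy, hence a correction of -0.2 kcal/mol. Four in five of 54 counted steps of the class show a correction from 0.0 kcal/mol to +1.6 kcal/mol, median +0.9 kcal/mol; this step's correction lies under that range. On a further step of the class add 0.9 kcal/mol to the electronic barrier and keep a margin of 0.9 kcal/mol: that held in at least four of five counted steps. For this step the sum is 3.4 kcal/mol, the computed barrier 2.3 kcal/mol: a gap of 1.1 kcal/mol, outside the margin.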